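Read the two dienes the way a chemist reads a drawing. `[CH2:1]=[CH:4][C:8](=[CH2:5])C` carries a methyl group on C8 and `[CH2:1]=[CH:4][C:8](=[CH2:5])C(F)(F)F` carries a trifluoromethyl group on the same carbon; everything else in the pair is shared, including the partner `[CH2:2]=[CH:9]C(=O)OC`, with its ester group on C9. Two new bonds form, C1-C2 and C5-C9, and a ring of six atoms closes. C8 takes no new bond of its own. It stands right beside C5, one of the carbons that does, and C4-C8 rises to a double bond in the ring, while C1-C4, C5-C8 and C2-C9 drop to single bonds. Each member is followed along its exo path, with the ester carbonyl group s-cis to the C2-C9 double bond.

The forecaster reasoned that the methyl group would give electrons weakly to the diene and lift its occupied frontier orbital. It reasoned that this would suit an electron-poor acrylate. The forecaster expected the trifluoromethyl group to pull density out of the diene, and it expected two electron-poor partners to react more sluggishly than a donor-acceptor pair. The forecaster concluded that the methyl member would have the lower barrier, and it expected a clear gap between the two.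

What follows is electronic energy at ωB97M-V/def2-TZVP on geometries from B3LYP-D3(BJ)/def2-SVP in the gas phase wherever nothing else is named, with each barrier counted from the separated molecules. The blind forecast that the methyl member would have the lower barrier does not hold: the barrier in electronic energy above the separated molecules at ωB97M-V/def2-TZVP//B3LYP-D3(BJ)/def2-SVP in the gas phase for the trifluoromethyl member, 14.9 kcal/mol, is lower than that for the methyl member, 18.4 kcal/mol. For the gap itself, the blind forecast of 3.0 kcal/mol for the gap by which the methyl member would lie below the other, both barriers taken in electronic energy above the separated molecules at ωB97M-V/def2-TZVP//B3LYP-D3(BJ)/def2-SVP in the gas phase, came out 6.5 kcal/mol too large. Swapping methyl for trifluoromethyl on C8 is the one change made, and in the calculation the barrier in electronic energy above the separated molecules at ωB97M-V/def2-TZVP//B3LYP-D3(BJ)/def2-SVP in the gas phase of the trifluoromethyl member lies 3.5 kcal/mol below that of the methyl member.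

A synthetic chemist wants to see the structures next. The charges are IAO charges and the bond orders are of Wiberg's kind, in the IAO basis, at B3LYP-D3(BJ)/def2-SVP. The new bond beside the changed group is C5-C9, the one to measure now. In the optimised structures, C5-C9 at the transition state of the methyl member, 2.42 Å, is longer than that bond at the transition state of the trifluoromethyl member, 2.38 Å. At the other end of the diene sits C1, whose new bond goes to C2. In the same two structures, C1-C2 at the transition state of the trifluoromethyl member, 2.16 Å, is longer than that bond at the transition state of the methyl member, 2.11 Å. Inside each single member, C5-C9 at the transition state of the methyl member, 2.42 Å, is longer than C1-C2, 2.11 Å, and C5-C9 at the transition state of the trifluoromethyl member, 2.38 Å, is longer than C1-C2, 2.16 Å. For where the saddle points lie along the path, the transition state is early in both members. On the four carbons that make the new bonds, the two members are about the same in the charge on C1, the charge on C5, the charge on C2 and the charge on C9, all at the transition state.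

The step ends at the product, `COC(=O)[C@@H]1CCC=C(C)C1` in one member and `COC(=O)[C@@H]1CCC=C(C(F)(F)F)C1` in the other. For the whole step in the calculation, the reaction energy in electronic energy between the separate, relaxed molecules of the two sides at ωB97M-V/def2-TZVP//B3LYP-D3(BJ)/def2-SVP in the gas phase for the trifluoromethyl member, -50.2 kcal/mol, is lower than that for the methyl member, -47.1 kcal/mol. Turning to the method that supplied the geometries, the barrier in electronic energy above the separated molecules at B3LYP-D3(BJ)/def2-SVP in the gas phase for the methyl member, 11.6 kcal/mol, is higher than that for the trifluoromethyl member, 8.5 kcal/mol.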